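`COC[N:2]=[N+:6]=[N-:5].c1coc([C:1]#[CH:3])c1`

The ring to watch has five atoms at the saddle point, N2, N6, N5, C3 and C1, and they come from the reaction `COC[N:2]=[N+:6]=[N-:5].c1coc([C:1]#[CH:3])c1>>COC[n:2]1[n:6][n:5][cH:3][c:1]1-c1ccco1`. As drawn, from left to right, this step is a 1,3-dipolar cycloaddition of an azide to an alkyne. On the left, the azide chain runs N2, N6, N5, with a methoxymethyl group on N2 and N5 as the open end. The alkyne carries a hydrogen on C3 and a furan ring on C1. On the right, all five atoms stand in one drawn ring, with the methoxymethyl group on N2 and the furan ring on the neighbouring C1. Two bonds form, N2-C1 and N5-C3.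

Anyone planning this coupling has plain questions. How high is the barrier? What does the reaction energy come to? And how far do those numbers differ when the same structures are taken to another level?

The saddle point and the minima on both sides were optimised at B3LYP-D3(BJ)/def2-SVP, and every other level here is a single point on those structures. Unless something else is named, an energy here is an electronic energy at B3LYP-D3(BJ)/def2-SVP in the gas phase and a barrier is counted from the separated molecules. The calculation gives a barrier of 11.6 kcal/mol above the separated molecules, in electronic energy at B3LYP-D3(BJ)/def2-SVP in the gas phase. The whole step, from azide and alkyne to the ring, comes with a reaction energy of -77.1 kcal/mol between the separate, relaxed molecules of the two sides, in electronic energy at B3LYP-D3(BJ)/def2-SVP in the gas phase.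

Start with the basis set alone, and keep the functional. The level B3LYP-D3(BJ)/6-31G(d) has a barrier of 10.7 kcal/mol above the separated molecules, in electronic energy at B3LYP-D3(BJ)/6-31G(d)//B3LYP-D3(BJ)/def2-SVP in the gas phase. For the whole step it has a reaction energy of -78.1 kcal/mol between the separate, relaxed molecules of the two sides, in electronic energy at B3LYP-D3(BJ)/6-31G(d)//B3LYP-D3(BJ)/def2-SVP in the gas phase. From B3LYP-D3(BJ)/def2-SVP to B3LYP-D3(BJ)/6-31G(d)//B3LYP-D3(BJ)/def2-SVP the barrier, counted from the separated molecules, moves by 0.9 kcal/mol: the two values count as about the same; both barriers are in electronic energy in the gas phase.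

Next comes another functional on that same basis set. The single point there has a barrier of 15.0 kcal/mol above the separated molecules, in electronic energy at M06-2X/6-31G(d)//B3LYP-D3(BJ)/def2-SVP in the gas phase. The two sides of the reaction stand at a reaction energy of -81.9 kcal/mol between the separate, relaxed molecules of the two sides, in electronic energy at M06-2X/6-31G(d)//B3LYP-D3(BJ)/def2-SVP in the gas phase. From B3LYP-D3(BJ)/def2-SVP to M06-2X/6-31G(d)//B3LYP-D3(BJ)/def2-SVP the barrier, counted from the separated molecules, rises by 3.4 kcal/mol; both barriers are in electronic energy in the gas phase.

The next level keeps that functional and takes another basis set. Here the step shows a barrier of 20.1 kcal/mol above the separated molecules, in electronic energy at M06-2X/def2-TZVP//B3LYP-D3(BJ)/def2-SVP in the gas phase. Its two sides stand at a reaction energy of -73.0 kcal/mol between the separate, relaxed molecules of the two sides, in electronic energy at M06-2X/def2-TZVP//B3LYP-D3(BJ)/def2-SVP in the gas phase. From B3LYP-D3(BJ)/def2-SVP to M06-2X/def2-TZVP//B3LYP-D3(BJ)/def2-SVP the barrier, counted from the separated molecules, rises by 8.5 kcal/mol; both barriers are in electronic energy in the gas phase.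

The last level is a third functional, back on the basis set of the optimisation. The same saddle point has a barrier of 15.4 kcal/mol above the separated molecules, in electronic energy at ωB97X-D/def2-SVP//B3LYP-D3(BJ)/def2-SVP in the gas phase. The reaction comes with a reaction energy of -84.0 kcal/mol between the separate, relaxed molecules of the two sides, in electronic energy at ωB97X-D/def2-SVP//B3LYP-D3(BJ)/def2-SVP in the gas phase. From B3LYP-D3(BJ)/def2-SVP to ωB97X-D/def2-SVP//B3LYP-D3(BJ)/def2-SVP the barrier, counted from the separated molecules, rises by 3.8 kcal/mol; both barriers are in electronic energy in the gas phase.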